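Two computed reactions stand side by side, the first reaction `O[CH:12]=[CH2:4].C=[CH:11][NH:3]C>>C=[CH:11][CH2:4][C@H:12](O)[NH:3]C` and the second reaction `C[C:9](N)=[CH2:10].[H]/N=[CH:2]\ON>>[H]/N=[C:2](/ON)[CH2:10][CH:9](C)N`. When the double bond of vinyl alcohol inserts into the carbon-nitrogen bond of a vinylamine, and the double bond of an aminopropene inserts into the carbon-hydrogen bond of an aminooxy imine, which of the two reactions has the higher free-energy barrier, and how far apart do the two barriers lie?

The first reaction begins with vinyl alcohol and a vinylamine. Vinyl alcohol carries its hydroxyl group on C12, and C4 is the methylene end of its double bond. The vinylamine has a methylamino group, with N3 as its nitrogen, attached to the vinyl carbon C11, and the double bond at C11 runs out to an unlabelled methylene end. N3 also bears one hydrogen. Two bonds form and one breaks: N3-C11 breaks, C11-C4 forms and N3-C12 forms. In the same step C12-C4 drops to a single bond. The reacting atoms C11, C4, C12 and N3 form a ring of four atoms at the transition state. The end of the drawing shows an allyl group on C12: C4 is a methylene link between C12 and C11, and the double bond at C11 remains in place. C12 has become a saturated carbon that bears the hydroxyl group, N3 and one hydrogen, and the drawing gives it a defined configuration. N3 keeps its methyl group and its hydrogen. What is new at the end is a chain of four carbons, with oxygen and nitrogen on the same carbon. The bonds to hydrogen in this reaction sit on the methyl group, on the vinyl carbons, on N3 and on the hydroxyl oxygen, and they lie outside the bonds that change.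

The second reaction begins with an aminopropene and an aminooxy imine. In the aminopropene, C9 bears a methyl group and an amino group, and C10 is the methylene end of the double bond. In the imine, C2 carries the doubly bonded nitrogen with its hydrogen, an oxygen that leads on to an amino group, and the hydrogen H2. Again two bonds form and one breaks: C2-H2 breaks, C9-H2 forms and C10-C2 forms. In the same step C9-C10 drops to a single bond. The reacting atoms C9, H2, C2 and C10 form a ring of four atoms at the transition state. At the end C10 is a methylene link between C9 and C2. C9 has become a saturated carbon with its methyl group, its amino group, the former H2 and C10 around it. C2 keeps its double bond to nitrogen and its oxygen substituent, and it now holds C10 in the place of H2. Here H2 stands among the atoms of the changing bonds, and the other hydrogens sit on the methyl group, on C10 and on the nitrogens.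

Read side by side, the two drawings share one outline. In each, an atom leaves a carbon, that carbon binds to the methylene end of a double bond, and the departing atom settles on the other carbon of that double bond. In each, a new carbon-carbon bond appears. They part in what moves: a nitrogen in the first reaction, a hydrogen in the second. They part as well in the substituents on the opened double bond, a hydroxyl group in the first reaction, a methyl and an amino group in the second, and in the carbon that receives the new link, a vinyl carbon in the first reaction and an imine carbon in the second.

On the pairing itself, one or more of the bonds that form or break in the second reaction end at a hydrogen atom, in the first reaction none does; both start from two molecules and end as one; the two are paired because their electronic barriers lie within 5.0 kcal/mol, their heavy atoms within three, they share no molecule and are not of one class. The level is ωB97M-V/def2-TZVP on geometries from B3LYP-D3(BJ)/def2-SVP in the gas phase throughout; each barrier is counted from the separated molecules. Temperature 298.15 K; zero-point and thermal terms from a frequency calculation at B3LYP-D3(BJ)/def2-SVP. For the first reaction, in kcal/mol: 58.9 in electronic energy, 60.2 with zero-point energy, 59.0 as an enthalpy, 72.9 as a free energy (harmonic, 1 atm), 71.1 as a free energy (low modes after Grimme, 1 M). The second reaction's barrier in kcal/mol: electronic energy 58.9; with zero-point energy 58.5; enthalpy 57.6; free energy (harmonic, 1 atm) 71.2; free energy (low modes after Grimme, 1 M) 69.5. Moving the standard state from 1 atm to 1 M lowers both free-energy barriers by 1.9 kcal/mol at 298.15 K (RT ln 24.46): in each reaction two molecules become one saddle point. The low modes' treatment after Grimme moves the first reaction's barrier by about 0.0 and the second's by about +0.2 kcal/mol in the last step, apart from the standard state.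

The two barriers, within 1.0 kcal/mol of each other in electronic energy, lie 1.6 kcal/mol apart in free energy (low modes after Grimme, 1 M), the first reaction's the higher. Zero-point energy gives +1.7, the step to enthalpy -0.3, the step to free energy +0.3 and the last step -0.1 kcal/mol to the first reaction's barrier less the second's: in sum +1.6 kcal/mol, from 0.0 kcal/mol in electronic energy to +1.6 kcal/mol in free energy (low modes after Grimme, 1 M); a plus raises the first reaction's barrier against the second's. The largest of the four parts is that of zero-point energy; that step leads in 57 of every 100 pairs of this kind (a hydrogen at the changing bonds in one reaction alone; both from two molecules to one) chosen as this one is, computed alike, in which one step leads at all. Zero-point energy shifts the second reaction's barrier by -0.4 and the first reaction's by +1.3 kcal/mol; the lower of the two steps is the second reaction's.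

The bond C2-H2 breaks in the second reaction, and it sits at C2, the carbon that carries the imine nitrogen and the oxygen of the aminooxy group as drawn. The drawings show eleven bonds to hydrogen at the start of the first reaction and eleven at the start of the second. The first reaction has eleven modes above 2,500 cm-1 in the two separate molecules and eleven at the saddle point; the second has eleven and ten; in both the first count equals the number of bonds to hydrogen atoms; in the second reaction one bond to hydrogen breaks, C2-H2, and one such mode is missing at the saddle point; in the first reaction none breaks and none is missing. Of the two zero-point steps the modes above 2,500 cm-1 give -0.4 in the first reaction and -5.1 kcal/mol in the second, the lower in the second reaction; all other modes together give +1.7 in the first and +4.7 kcal/mol in the second. In the second reaction all other modes together give back about what the modes above 2,500 cm-1 take. In this pair, as in 67 of 100 of its kind, the lower zero-point step is that of the reaction with a hydrogen among the atoms whose bonds form or break; here every pair of the kind is counted, whichever step leads, and only the two zero-point steps are compared.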